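Here is the step as drawn: `N#CC[C:9](CC#N)=[S+:3][O-:4].CO[C:7]#[C:6]C>>CO[C:7]1=[C:6](C)[O:4][S:3][C:9]1(CC#N)CC#N`. On the left, C9 carries two cyanomethyl groups and is double-bonded to S3, and S3 holds O4; the formal charges are plus on S3 and minus on O4. In the other molecule, C7 carries the methoxy group and C6 carries a methyl group. As drawn, from left to right, this step is a 1,3-dipolar cycloaddition of a sulfine (a thiocarbonyl oxide) to an alkyne.

Reading across to the right, two bonds form: C9-C7 and O4-C6. C9-S3 drops to a single bond. C7-C6 is triple on the left and double on the right. The product holds a five-membered ring of C9, C7, C6, O4 and S3, with both cyanomethyl groups on C9, the methoxy group on C7 and the methyl group on C6. In the transition state, the reacting atoms form a ring of five atoms.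

What I want from the calculation is the price of reaching that saddle point. The saddle point and the minima on both sides were optimised at B3LYP-D3(BJ)/def2-SVP; each other level is a single point on those structures. How high is the barrier at that level? What does going to M06-2X/6-31G(d) do to it, and what does going to PBE0-D3(BJ)/def2-TZVP do? What happens to the reaction energy across the same levels? Here the level is B3LYP-D3(BJ)/def2-SVP in the gas phase, energies are told in electronic energy and a barrier is measured from the separated molecules, save where something else is named.

In the calculation, set against B3LYP-D3(BJ)/def2-SVP, M06-2X/6-31G(d)//B3LYP-D3(BJ)/def2-SVP raises the barrier, counted from the separated molecules, by 3.7 kcal/mol; both barriers are in electronic energy in the gas phase. For the other single point, set against B3LYP-D3(BJ)/def2-SVP, PBE0-D3(BJ)/def2-TZVP//B3LYP-D3(BJ)/def2-SVP raises the barrier, counted from the separated molecules, by 8.2 kcal/mol; both barriers are in electronic energy in the gas phase.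

With the shifts in hand, anyone planning around this step wants the heights themselves. One set of structures, the saddle point and the minima on both sides as optimised at B3LYP-D3(BJ)/def2-SVP, gives a barrier in electronic energy above the separated molecules in the gas phase of 7.3 kcal/mol at B3LYP-D3(BJ)/def2-SVP, 11.0 kcal/mol at M06-2X/6-31G(d) and 15.5 kcal/mol at PBE0-D3(BJ)/def2-TZVP.

Now the other end of the step, the product `COC1=C(C)OSC1(CC#N)CC#N`. For this structure the calculation finds a reaction energy that comes to -69.2 kcal/mol in electronic energy between the separate, relaxed molecules of the two sides at B3LYP-D3(BJ)/def2-SVP in the gas phase. Then comes a reaction energy that comes to -74.3 kcal/mol in electronic energy between the separate, relaxed molecules of the two sides at M06-2X/6-31G(d)//B3LYP-D3(BJ)/def2-SVP in the gas phase. The third entry is a reaction energy that comes to -59.2 kcal/mol in electronic energy between the separate, relaxed molecules of the two sides at PBE0-D3(BJ)/def2-TZVP//B3LYP-D3(BJ)/def2-SVP in the gas phase.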